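`Clc1ccc([CH:1]=[N+:6]=[N-:4])cc1.FC(F)(F)[C:5]#[CH:9]`

Bonds to be made: C1-C9 forms and N4-C5 forms. Those are the only two new bonds, and nothing breaks outright. The partners are the diazo compound `Clc1ccc([CH:1]=[N+:6]=[N-:4])cc1` and the alkyne `FC(F)(F)[C:5]#[CH:9]`. C1 is the carbon that carries the chlorophenyl ring, N6 is the middle nitrogen and N4 the terminal one. On the alkyne, C5 carries the trifluoromethyl group and C9 is the end with the hydrogen. So the carbon end of the diazo unit joins the hydrogen-bearing alkyne carbon, and the terminal nitrogen joins the carbon with the trifluoromethyl group. In the drawing, C1-N6 drops to a single bond, and the triple bond C9-C5 is drawn as a double bond in the product `FC(F)(F)[C:5]1=[CH:9][C@H:1](c2ccc(Cl)cc2)[N:6]=[N:4]1`. At the saddle point the reacting atoms C1, N6, N4, C5 and C9 form a ring of five atoms.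

Note to self on the setup: the saddle point and the minima on both sides were optimised at B3LYP-D3(BJ)/def2-SVP in the gas phase, and every other level is a single point on those structures. Convention for these notes: unless something else is named, an energy here is an electronic energy at B3LYP-D3(BJ)/def2-SVP in the gas phase, and a barrier is counted from the separated molecules.

Questions to answer. How high is the barrier at the geometry's own level? What does each of the other levels make of the same step, and which way does each shift go?

Starting with the level of the geometries, the calculation finds a barrier of 8.7 kcal/mol in electronic energy above the separated molecules at B3LYP-D3(BJ)/def2-SVP in the gas phase. Next in the list comes a barrier of 13.3 kcal/mol in electronic energy above the separated molecules at B3LYP/6-31G(d)//B3LYP-D3(BJ)/def2-SVP in the gas phase. Then the two levels that share a functional name: one has a barrier of 10.3 kcal/mol in electronic energy above the separated molecules at M06-2X/6-31G(d)//B3LYP-D3(BJ)/def2-SVP in the gas phase. The other has a barrier of 10.9 kcal/mol in electronic energy above the separated molecules at M06-2X/6-311+G(d,p)//B3LYP-D3(BJ)/def2-SVP in the gas phase.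

Reaction energies, same order. The cycloaddition comes out with a -52.7 kcal/mol reaction energy in electronic energy between the separate, relaxed molecules of the two sides at B3LYP-D3(BJ)/def2-SVP in the gas phase. After that I have a -50.5 kcal/mol reaction energy in electronic energy between the separate, relaxed molecules of the two sides at B3LYP/6-31G(d)//B3LYP-D3(BJ)/def2-SVP in the gas phase. The remaining pair shows a -58.8 kcal/mol reaction energy in electronic energy between the separate, relaxed molecules of the two sides at M06-2X/6-31G(d)//B3LYP-D3(BJ)/def2-SVP in the gas phase and a -54.3 kcal/mol reaction energy in electronic energy between the separate, relaxed molecules of the two sides at M06-2X/6-311+G(d,p)//B3LYP-D3(BJ)/def2-SVP in the gas phase.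

Now the shifts against the geometry's own level, again in that order. In electronic energy in the gas phase, the change from B3LYP-D3(BJ)/def2-SVP to B3LYP/6-31G(d)//B3LYP-D3(BJ)/def2-SVP raises the barrier, counted from the separated molecules, by 4.7 kcal/mol. In electronic energy in the gas phase, the change from B3LYP-D3(BJ)/def2-SVP to M06-2X/6-31G(d)//B3LYP-D3(BJ)/def2-SVP raises the barrier, counted from the separated molecules, by 1.6 kcal/mol. In electronic energy in the gas phase, the change from B3LYP-D3(BJ)/def2-SVP to M06-2X/6-311+G(d,p)//B3LYP-D3(BJ)/def2-SVP raises the barrier, counted from the separated molecules, by 2.2 kcal/mol.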